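Notes to self, groups at the reacting atoms, read off the drawing: `CO[B:8](OC)[CH2:2][C:3](c1cc(F)cc(F)c1)=[O:5]>>CO[B:8](OC)[O:5][C:3](c1cc(F)cc(F)c1)=[CH2:2]`. The step drawn here, read from left to right, is a 1,3-shift of boron from carbon to oxygen in an alpha-boryl ketone.

The reactant is one neutral molecule, and the product is an isomer of it: nothing comes in from outside and nothing leaves. B8 carries two methoxy groups, and its third bond goes to C2. C2 is a methylene carbon with two hydrogens, and it stands between boron and the carbonyl carbon C3. C3 is double-bonded to O5 and carries the aryl group, a phenyl ring with two fluorines, each meta to the ring carbon attached to C3. The two methoxy groups, the aryl ring with its fluorines and the two hydrogens on C2 appear unchanged on both sides of the arrow. No hydrogen moves in this step.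

All the changes lie among the four labelled atoms, which run in a chain: B8, C2, C3, O5. B8-C2 breaks. B8-O5 forms, joining the two ends of that chain. C2-C3 rises to a double bond, and C3-O5 drops to a single bond.

In the product, boron bears three oxygens: O5 and the two methoxy oxygens. C2 is now a terminal methylene end, double-bonded to C3. C3 bears the aryl group, C2 and O5, and O5 links C3 to boron.

Both barriers are electronic energies in the gas phase, counted from the reactant at its lowest located minimum, on geometries from B3LYP-D3(BJ)/def2-SVP. +0.7 kcal/mol: by so much this step's barrier moves from B3LYP-D3(BJ)/def2-SVP, 29.6 kcal/mol, to B3LYP-D3(BJ)/def2-TZVP, 30.3 kcal/mol. That move has a median of +1.4 kcal/mol in its class (41 steps computed alike) and runs from +0.7 kcal/mol to +1.7 kcal/mol in eight of ten: this step lies at the lower edge of that span. In eight of ten or more of these steps the class's median, added to the barrier at B3LYP-D3(BJ)/def2-SVP, gave the barrier at B3LYP-D3(BJ)/def2-TZVP to within 0.7 kcal/mol: on a next step of the class computed alike allow for that much. For this step the sum is 31.0 kcal/mol and the barrier at B3LYP-D3(BJ)/def2-TZVP 30.3 kcal/mol: 0.7 kcal/mol apart, within the allowance; taken as it is, the barrier at B3LYP-D3(BJ)/def2-SVP misses that at B3LYP-D3(BJ)/def2-TZVP by 0.7 kcal/mol; this step is one of the 41 steps counted.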